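`C[C:1](C)=[O+:5][O-:9].Clc1ccccc1C[SH:6]`

Two methyl groups sit on C1, the carbon of the carbonyl oxide `CC(C)=[O+][O-]`, and S6, the sulfur of the thiol `[SH:6]Cc1ccccc1Cl`, carries H6 and a methylene group that links it to a benzene ring; that ring has a chlorine on the carbon next to the one bearing the methylene. The reaction as drawn is `C[C:1](C)=[O+:5][O-:9].Clc1ccccc1C[SH:6]>>C[C:1](C)([O:5][OH:9])[S:6]Cc1ccccc1Cl`. The step drawn here, read from left to right, is an addition of the S-H bond of a single thiol molecule across a carbonyl oxide, computed in the gas phase. The reactant side holds two separate molecules. The carbonyl oxide is a chain of three heavy atoms, C1, O5 and O9, with a double bond between C1 and O5, a formal positive charge on O5 and a formal negative charge on O9. The product side holds one molecule, `C[C:1](C)([O:5][OH:9])[S:6]Cc1ccccc1Cl`, with a hydroperoxide group and a sulfur on the same carbon, C1. Two bonds are new there: C1-S6 forms, joining the two molecules, and O9-H6 forms at the oxygen end of the former carbonyl oxide. One bond is gone: S6-H6 breaks. C1-O5 drops to a single bond, and neither O5 nor O9 carries a formal charge on the product side. C1 has four single bonds in the product, and S6 is a thioether sulfur between C1 and the methylene group. For both reaction energies the reactant side's energy is taken off the product side's: a difference between the separate, relaxed molecules of the two sides; everything here is at B3LYP-D3(BJ)/def2-SVP in the gas phase, the geometries and harmonic frequencies too; throughout this class two molecules become one; each species counts as an ideal gas at 1 atm, 298.15 K; what is called the entropy term is minus the temperature times the change of entropy: plus where entropy is lost, minus where it is gained. This step's reaction energy: -40.8 kcal/mol in electronic energy, -23.9 kcal/mol in free energy; the correction is +16.9 kcal/mol. Two molecules end as one, so free motion has turned into vibration: the entropy term alone comes to +13.1 kcal/mol; zero-point energy and thermal enthalpy make up the other +3.8 kcal/mol of the correction. Whatever the class, over 30,148 computed steps in which two molecules become one, the largest with 28 non-hydrogen atoms, the corrections have +18.1 kcal/mol as their median, and four in five of them lie from +16.0 kcal/mol to +19.8 kcal/mol; where no class is known, the rule by the count of molecules serves: add 18.1 kcal/mol to the electronic reaction energy and keep a margin of 2.1 kcal/mol. That margin comes from the classes counted, most of them cycloadditions, and does not hold for every class: many steps that join two molecules add only about 15 kcal/mol. The 92 steps counted for this class have their median correction at +17.8 kcal/mol, and four in five of the corrections lie between +17.0 kcal/mol and +19.1 kcal/mol; this step lies under that range. The class's rule gives a further step's reaction energy in free energy as its electronic reaction energy plus 17.8 kcal/mol, and its margin is 1.3 kcal/mol (how far that range reaches from its median: at least four in five of the counted steps stay within that margin); such a margin covers the correction alone and says nothing of how accurate either reaction energy is. This step by the count of molecules: -22.7 kcal/mol, against -23.9 kcal/mol from the calculation, a gap of 1.2 kcal/mol, inside the count's margin of 2.1 kcal/mol. The class's rule on this step: -40.8 kcal/mol plus 17.8 kcal/mol gives -23.0 kcal/mol, which lies 0.9 kcal/mol from the computed -23.9 kcal/mol, inside the class's margin of 1.3 kcal/mol; of the two the class's rule lands nearer; a step beyond the end of the class's range that lies nearer the median can still lie inside the class's margin, which is that range's longer side.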